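On the left of `C/[N:6]=[C:5](\C)[O:3][C:1](=O)c1ccccc1Cl>>C[N:6]([C:5](C)=[O:3])[C:1](=O)c1ccccc1Cl`, C1 is a carbonyl carbon that carries a phenyl ring with chlorine ortho to the point of attachment, and its remaining single bond runs to O3. O3 links this acyl group to C5, which also bears a methyl group and stands double-bonded to N6. N6 in turn carries a methyl group and a lone pair. The C5-N6 double bond is drawn with the two methyl groups cis, so O3 stands trans to the methyl group on N6 and on the same side as the lone pair. C1, O3, C5 and N6 form an unbranched chain, with O3 and C5 between C1 and N6. On the right, N6 has three carbon neighbours: the methyl group, C1 and C5. O3 is now a carbonyl oxygen on C5, so both carbonyl groups sit on N6, and the product is an imide. The two sides hold the same atoms, so reactant and product are isomers, and the change is the shift of one acyl group from oxygen to nitrogen. The aryl ring, its chlorine and the two methyl groups keep their bonds. Reading the labels across the arrow gives the bond changes. C1 must take up a new bond to N6 and give up its bond to O3. At the other end of the chain, C5-O3 rises to a double bond and C5-N6 drops to a single bond. All four changes lie within the same four atoms, and they pass through one saddle point. How high does that saddle point lie?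

Energies are electronic, at B3LYP-D3(BJ)/def2-SVP; the barrier is counted from the minimum at the reactant end of the path; each number in a solvent rests on single points at the gas-phase geometries and is set against the gas phase; 0.5 kcal/mol or less counts as about the same. The calculation gives the acyl transfer a barrier of 15.3 kcal/mol in the gas phase. With the conductor-like model, acetonitrile lowers the barrier by 0.3 kcal/mol; toluene lowers it by 0.2 kcal/mol: both count as about the same as in the gas phase. With SMD, acetonitrile lowers the barrier by 0.6 kcal/mol; toluene lowers it by 0.9 kcal/mol. For toluene SMD leaves the barrier 0.7 kcal/mol below the conductor-like model's, the larger of the two gaps between the models. By charge is meant the IAO charge. The labelled atoms are the carbonyl carbon C1, the bridging oxygen O3, the methyl-bearing carbon C5 and the nitrogen N6: N6-C1 forms, O3-C1 breaks, C5-O3 rises to a double bond and C5-N6 drops to a single bond. The labelled atoms bear about as much charge, whatever its sign, at the transition state as at the reactant end of the path. In every 100 steps computed alike whose labelled atoms bear about as much charge, signs aside, at the transition state, acetonitrile in the conductor-like model lowers the barrier in 48, raises it in 17 and leaves it about the same in 35: this step belongs to the 35 with about the same barrier; in SMD acetonitrile lowers this step's barrier.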